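Every bond persists across this step, and the thiadiazole, the benzene ring and its ether groups stay attached at both ends: `COc1ccc(-c2nn[c:5]([CH:6]3[CH2:2][CH2:4][NH:1][CH2:3][CH2:8]3)s2)cc1OC1CCCC1`. The step is a piperidine ring passing out of its chair. The moving part is the saturated ring, read off the drawing as the path C8-C3-N1-C4-C2-C6, completed by the bond from C6 to C8. Two arms join N1 to C6, one through C3 and C8, the other through C4 and C2. N1 is bonded to C3, C4 and H1, and C6, across the ring from N1, carries the thiadiazole through C5. The far end of the thiadiazole bears a benzene ring with methoxy and cyclopentyloxy groups on neighbouring carbons. The chair is the one in which H1 on N1 is axial and C5 on C6 is equatorial. The source of both geometries and energies is OrbMol v2, which is a neural network potential.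

The forecaster took the familiar chair-to-twist-boat path of a cyclohexane-like ring as the baseline, with most of the barrier set by ring torsions passing through near-eclipsed arrangements at a half-chair-like summit. N1 seemed to help slightly, as it carries only H1 and a lone pair, which meant fewer eclipsing hydrogens and a barrier just under the all-carbon value. H1 starting axial looked marginally less favourable than equatorial, which lifted the starting minimum above the best chair and trimmed both the barrier and the end-minus-start energy a little. The forecaster also allowed N1 to adjust its pyramid along the path for some extra relaxation. The thiadiazole on C6, attached through C5, began equatorial and could stay pseudo-equatorial, adding little beyond perhaps a small penalty from contacts with flanking ring hydrogens. The methoxy, cyclopentyloxy and aryl portions seemed too far away to matter. On these grounds the forecaster settled on a barrier slightly under that of an all-carbon ring and a twist-boat some way above the start.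

The computed path can now be set against that forecast. A chair stands at the start and a twist-boat at the end. Gas-phase electronic energy is meant, measured from the first minimum. Leaving the starting minimum takes a climb of 11.4 kcal/mol to the saddle point. The path began from one initial conformer. The guess for the barrier, 10.0 kcal/mol, proved 1.4 kcal/mol too low. The step ends 5.7 kcal/mol above its start. The twist-boat minimum holds a return barrier of 5.7 kcal/mol. For end minus start the forecast stood at 5.3 kcal/mol, 0.4 kcal/mol too low. Two geometric readings follow the motion, first at the nitrogen and then over the whole ring. The sum of the three bond angles at N1 is about 330° in the chair, 350° at the top and about 335° in the twist-boat. In the chair the total pucker of the ring is 0.55 Å, at the top 0.59 Å, in the twist-boat 0.80 Å. The potential imitates ωB97M-V in def2-TZVPD. The energies and geometries above describe this single path from start to end. Other ways out of this chair, and the other chair, were not computed.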